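In `c1coc([C:2]2=[CH:8][C@@H:5]([SiH3:9])[CH:3]=[CH:1]2)c1>>c1coc([C:2]2=[CH:1][C@H:3]([SiH3:9])[CH:5]=[CH:8]2)c1`, a silyl group stands on C5 of a carbon ring and a furyl group stands on C2. C5 also carries one hydrogen, C2 carries none, and C1, C3 and C8 each carry one hydrogen and no other group. As drawn, from left to right, this step is a [1,5]-sigmatropic shift of a silyl group around a cyclopentadiene ring. The reactant `[SiH3:9][C@H:5]1[CH:3]=[CH:1][C:2](c2ccco2)=[CH:8]1` is a cyclopentadiene with two substituents. Its ring of five carbons runs from C2 through C8, C5, C3 and C1 back to C2, with double bonds drawn at C2-C8 and C3-C1 and with C5 as the one saturated ring carbon. The furan ring is attached to C2 through its carbon next to the oxygen. C8 stands between the furan-bearing carbon and the silyl-bearing carbon, C3 is the direct ring neighbour of C5 on the other side, and C1 stands between C3 and C2. In the product `[SiH3:9][C@@H:3]1[CH:5]=[CH:8][C:2](c2ccco2)=[CH:1]1`, the silyl group stands on C3 and C5 carries hydrogen alone. The silyl group thus moves between two directly bonded ring carbons: the Si9-C3 bond forms and the Si9-C5 bond breaks, and these are the only bonds made or lost in the step. The double bonds of the ring shift in the same step. C5-C8 rises to a double bond and C1-C2 rises to a double bond, while C3-C1 drops to a single bond and C2-C8 drops to a single bond. C2 is a double-bonded carbon at both ends, its partner being C8 in the reactant and C1 in the product. The furyl group stays on C2, and none of its own bonds changes. In the reactant C8 lies next to C5 and is double-bonded to C2; in the product C1 lies next to C3 and is double-bonded to C2. The two drawn structures therefore share one connectivity and have opposite configurations at the silyl-bearing carbon, so the product as drawn is the mirror image of the reactant. Counted from the minimum at the reactant end of the path, the energies are electronic, at B3LYP-D3(BJ)/def2-SVP in the gas phase; how far a bond has come is measured by the share made of its change in Wiberg bond order from end to end of the path. The step has a barrier of 14.9 kcal/mol and a reaction energy of +0.6 kcal/mol. The saddle point in numbers: Si9-C3 2.16 Å (bond order 0.43) and Si9-C5 2.16 Å (bond order 0.42). On the mean the two forming and breaking bonds have come 50% of their way at the saddle point; the 152 steps of its class computed alike show a median of 51%, eight of ten between 49% and 54%: this step lies at the lower edge of that span. Halved at the median of their reaction energies, +1.4 kcal/mol, these steps show a median of 50% at the saddle points of the half with the lower reaction energies and of 52% in the other half: in this class the bonds have come less far at the saddle points of the steps with the lower reaction energies; this step is of the half with the lower reaction energies. The 87 classes computed alike, cut in three by their median reaction energies: in the most downhill third (-107.9 kcal/mol to -31.5 kcal/mol) the classes' saddle points lie at a median of 27%, in the middle third at 39%, in the third at the uphill end (-9.5 kcal/mol to +39.7 kcal/mol) at 51%; this step's class, at +1.4 kcal/mol, is of the last third; for related steps textbooks know this direction, the more downhill the earlier the saddle point, as the Hammond postulate.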